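Look at the step on the board with me: `Br[C:6]([CH:3]=[CH2:7])=[CH2:1].COC(OC)/[CH:8]=[N:4]/C>>COC(OC)[C@H:8]1[CH2:1][C:6](Br)=[CH:3][CH2:7][N:4]1C`.

The forecaster thought straight away of the carbon-nitrogen double bond in the second reactant, and it judged that bond poorly activated. To the forecaster, the methyl on nitrogen and the dimethoxymethyl group on carbon offered only a weak, mostly inductive pull, though it was mistaken about the methyl, which is a weak donor. The bromine was thought to perturb the diene only modestly.

Before you follow that reasoning any further, read the drawing. As drawn, from left to right, this step is a hetero-Diels-Alder reaction of a diene with a heterodienophile. Partner A is `[CH2:7]=[CH:3][C:6](=[CH2:1])Br`, which bears C1, C3, C6 and C7, and partner B is `C/[N:4]=[CH:8]/C(OC)OC`, which bears N4 and C8. Now take the labels. C1 and C7 are the two terminal carbons of partner A, and the bromine stands on C6, which is bonded to C1 and C3. In partner B, C8 carries the dimethoxymethyl group and N4 carries the methyl. What has to happen? Two bonds form: C1-C8 forms and C7-N4 forms, so a six-membered ring closes. C6-C3 rises to a double bond, C1-C6 drops to a single bond, C3-C7 drops to a single bond and C8-N4 drops to a single bond. The bromine stays on C6, and the dimethoxymethyl group stays on C8, now a ring carbon.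

How high should the climb be? The forecaster expected a barrier above that of a diene paired with a strongly accepting alkene, since this dienophile carried only a weak acceptor. And the two contacts? The forecaster reasoned that C8 would be the electrophilic end of the dienophile and that C1 would be the nucleophilic end of the diene. It expected C1-C8 to be the tighter contact at the saddle point. The lone pair and the methyl on nitrogen should make C7-N4 lag, and the forecaster expected that distance to be clearly the longer one. What about the look of the transition state? The forecaster concluded that both bonds would stand roughly midway between separated and formed, and it expected no pronounced charge transfer to tip the balance, so it judged the transition state central.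

Now open the calculation and walk the same road. Between the two sides it locates a saddle point with a single imaginary frequency of 471i cm-1, and the path runs in one stage. Take one forming bond to begin with: the optimised structure has a C1-C8 distance of 2.20 Å at the transition state. The forecast of 2.15 Å for C1-C8 was 0.05 Å too short, which counts as a hit. Now the other forming bond, where you find a C7-N4 distance of 2.09 Å. The forecast of 2.35 Å for C7-N4 was 0.26 Å too long. How do these contacts finish? At the other end of the path you meet a C1-C8 distance of 1.54 Å at the product end of the path and a C7-N4 distance of 1.46 Å. Watch the atoms cross the saddle point as well: of the stretching of the two forming bonds in the imaginary mode, C1-C8 makes up 52%.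

What does all this cost? One convention comes before any energy: unless something else is named, barriers are counted from the separated molecules and given in enthalpy, in the gas phase, at M06-2X/def2-TZVP//B3LYP-D3(BJ)/def2-SVP. The path computed for this step runs through the endo saddle point, though the exo one is lower in energy. Begin with what each partner pays to take up its shape: the electronic distortion energy of partner A at B3LYP-D3(BJ)/def2-SVP in the gas phase, 24.0 kcal/mol, is larger than that of partner B, 9.4 kcal/mol. Now set the interaction against that cost: the 24.0 kcal/mol of electronic energy to distort partner A, the 9.4 kcal/mol of electronic energy to distort partner B and the electronic interaction energy of -18.0 kcal/mol between them add up to the barrier of 15.4 kcal/mol in electronic energy above the separated molecules at B3LYP-D3(BJ)/def2-SVP in the gas phase. And the frontier orbitals? Compare the two ways they can pair: the gap from the HOMO of partner B to the LUMO of partner A at B3LYP-D3(BJ)/def2-SVP, 5.5 eV, is smaller than the gap from the HOMO of partner A to the LUMO of partner B at B3LYP-D3(BJ)/def2-SVP, 6.4 eV.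

Now the height of the barrier itself: the barrier in enthalpy above the separated molecules in the gas phase, always with the saddle point and the minima on both sides as optimised at B3LYP-D3(BJ)/def2-SVP, comes to 16.4 kcal/mol at B3LYP-D3(BJ)/def2-SVP, 29.4 kcal/mol at B3LYP/6-31G(d), 19.3 kcal/mol at PBE0-D3(BJ)/def2-TZVP, 25.5 kcal/mol at ωB97X-D/def2-TZVP and 23.3 kcal/mol at M06-2X/def2-TZVP. The blind forecast of 27.0 kcal/mol for the barrier in enthalpy above the separated molecules at M06-2X/def2-TZVP//B3LYP-D3(BJ)/def2-SVP in the gas phase was 3.7 kcal/mol too high. And the whole step? From one side to the other you get a reaction energy of -30.2 kcal/mol in enthalpy between the separate, relaxed molecules of the two sides at M06-2X/def2-TZVP//B3LYP-D3(BJ)/def2-SVP in the gas phase.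

One question remains: how far have the bonds come at the saddle point? The bond orders are of Wiberg's kind, in the IAO basis and the charges are IAO charges, at B3LYP-D3(BJ)/def2-SVP. The two new bonds show C1-C8 with a bond order of 0.36 at the transition state and C7-N4 with a bond order of 0.40. Inside partner A you see C6-C3 with a bond order of 1.37, C1-C6 with a bond order of 1.47 and C3-C7 with a bond order of 1.47. In partner B you see C8-N4 with a bond order of 1.52. Set the two forming bonds side by side and you get a synchronicity of 0.98 at the transition state. On average the two forming bonds stand at 38% of their change in bond order at the transition state. Where, then, does the saddle point stand on the path? The blind forecast that the transition state would be central does not hold: the saddle point is early.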